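`NC(=O)[CH:3]=[CH2:7].O=[N+]([O-])c1cccc([C:5](=[O:2])[O:6][OH:10])c1>>NC(=O)[C@H:3]1[CH2:7][O:10]1.O=[N+]([O-])c1cccc([C:5]([OH:2])=[O:6])c1`

`[CH2:7]=[CH2:3].O=[N+]([O-])c1cccc([C:5](=[O:2])[O:6][OH:10])c1>>[CH2:7]1[CH2:3][O:10]1.O=[N+]([O-])c1cccc([C:5]([OH:2])=[O:6])c1`

One class holds both reactions shown: taken from left to right as drawn, either one is an epoxidation of an alkene by a peracid (the Prilezhaev reaction).

Both reactions share the same acid pair: the left-hand side of each holds the peracid whose benzene ring carries a nitro group, and the right-hand side of each holds the carboxylic acid with that ring. In the peracid, C5 has a double bond to O2 and a single bond to O6, and the chain continues from O6 through O10 to H10. In the carboxylic acid, C5 has a double bond to O6 and a single bond to O2, and the former H10 is bonded to O2. The other molecule on the left-hand side is an alkene with the double bond C7-C3, in the carbamoyl member and the hydrogen member alike. The other molecule on the right-hand side is an epoxide, a three-membered ring of two carbons and one oxygen. The right-hand side has three bonds that the left-hand side lacks: C7-O10 and C3-O10, which close the ring, and H10-O2. Two bonds are gone: O10-H10 and O10-O6. C7-C3 drops to a single bond, C5-O2 drops to a single bond, and O6-C5 rises to a double bond. The one group that is changed stands on C3: a carbamoyl group in the carbamoyl member, a hydrogen atom in the hydrogen member. On the left-hand side this group is on an alkene carbon whose bonds change; on the right-hand side it is on that same atom, now a ring carbon bonded to O10. C7 is next to C3 on both sides. The atoms C5, O2, O6 and H10 belong to the other molecule.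

The same structures, those optimised at B3LYP-D3(BJ)/def2-SVP, are used at both levels; what is compared throughout is the electronic reaction energy in the gas phase; two reaction energies within 1.0 kcal/mol of each other are too close to call; otherwise the more negative one is named as the lower; one definition serves both members: right-hand side less left-hand side, taken between the separate, relaxed molecules of the two sides. For the reaction energy at B3LYP/def2-SVP the calculation returns -50.0 kcal/mol for the carbamoyl member and -48.4 kcal/mol for the hydrogen member; the carbamoyl member's reaction energy is the lower of the two, by 1.6 kcal/mol. At B3LYP-D3(BJ)/def2-SVP, -50.0 kcal/mol is computed as the reaction energy of the carbamoyl member, -48.0 kcal/mol as that of the hydrogen member, so that the carbamoyl member lies 2.0 kcal/mol lower. The hydrogen member's reaction energy less the carbamoyl member's equals the energy of an exchange on paper, in which the hydrogen member's reaction runs forwards and the carbamoyl member's backwards. From B3LYP/def2-SVP to B3LYP-D3(BJ)/def2-SVP, 0.0 kcal/mol is the shift of the carbamoyl member's reaction energy and +0.4 kcal/mol that of the hydrogen member's: the difference goes from +1.6 kcal/mol to +2.0 kcal/mol, a change of 0.4 kcal/mol. In this class, where 756 pairs of 492 reactions are counted, this change of level shifts a reaction energy by 0.1 kcal/mol and the difference within a pair by 0.1 kcal/mol, median sizes; in eight pairs out of ten the difference changes by at most 0.2 kcal/mol; a lower member is named at B3LYP/def2-SVP in 426 pairs; at B3LYP-D3(BJ)/def2-SVP that member stays lower in 410, gives way in none, and the call is too close in 16; the pairs counted for the class include this pair. Looking ahead to the next pair of this class, the difference at B3LYP-D3(BJ)/def2-SVP can be put equal to the one at B3LYP/def2-SVP, a rule that is off by 0.2 kcal/mol or less eight times out of ten; in 410 of the 426 ranked pairs the lower member stays the same; for a single reaction energy the median shift, 0.1 kcal/mol, is not above the 0.1 kcal/mol by which a difference changes; the accuracy of either level is not what these counts test. Carried over unchanged, this pair's difference would be off by 0.4 kcal/mol, outside the 0.2 kcal/mol allowed; at B3LYP/def2-SVP as at B3LYP-D3(BJ)/def2-SVP, the lower reaction energy belongs to the carbamoyl member.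

How often such an estimate holds was counted on some computed cases of the class; for further cases it may hold less often.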